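`ClC(Cl)(Cl)[C:8](=[NH:7])[O:2][CH2:1]/[CH:5]=[CH:6]/C1OCCO1`

The ring to watch has six atoms: O2, C1, C5, C6, N7, C8, in that order, with C8 joined back to O2. In the reactant it is still open between N7 and C6. The reaction as drawn: `ClC(Cl)(Cl)[C:8](=[NH:7])[O:2][CH2:1]/[CH:5]=[CH:6]/C1OCCO1>>ClC(Cl)(Cl)[C:8]([NH:7][C@H:6](C1OCCO1)[CH:5]=[CH2:1])=[O:2]`.

Note to self on the reactant: it's an imidate. C8 carries the trichloromethyl group, a double bond to N7 and a single bond to O2, and N7 bears one hydrogen. From O2 the chain runs to the methylene carbon C1, then to C5, which is double-bonded to C6, drawn trans. Besides its hydrogen, C6 bears the acetal carbon of a dioxolane, a five-membered ring of three carbons and two oxygens, whose acetal carbon sits between the two oxygens.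

In this step N7-C6 forms and O2-C1 breaks. Around the rest of the ring, C8-O2 rises to a double bond, N7-C8 drops to a single bond, C1-C5 rises to a double bond and C5-C6 drops to a single bond. The product is an amide with its nitrogen on C6. C6 is a stereocentre as drawn, and C1 is now a terminal methylene.

The numbers of 33 reactions of our own computing, each, as drawn, a [3,3]-sigmatropic rearrangement of an allylic imidate to an amide (the Overman type), stand together on a card (a summary in numbers, counted over reactions of one class) of this reaction's class; all of them start from an allyl trifluoroacetimidate with a group on the middle carbon, or an (E) or (Z) group on the far end carbon of the allyl part, or an allyl trichloroacetimidate with an (E) group on the far end carbon of the allyl part; the card takes, of each reaction, the path that passes through a chair-shaped saddle point. All energies here are electronic, at ωB97M-V/def2-TZVP//B3LYP-D3(BJ)/def2-SVP in the gas phase, and a barrier is measured from the minimum at the reactant end of the path. Half of the card's barriers lie under 34.1 kcal/mol, half over it; the middle eight tenths reach from 27.9 kcal/mol to 38.6 kcal/mol. Tried on its own members, each left out in turn, the median of the others misses the calculated barrier by 3.8 kcal/mol on the mean; 33% of these estimates lie within two kcal/mol. Without this reaction in the count the card's median, its estimate, is 34.3 kcal/mol. The calculation on this reaction itself puts the barrier at 33.5 kcal/mol. Of the card's barriers eight in ten fill a range, and this one lies inside it. The estimate came out 0.8 kcal/mol too high, a miss smaller than the card's mean error of 3.8 kcal/mol. At the saddle point, for N7-C6 the card's middle eight tenths run from 2.18 Å to 2.26 Å, the card's estimate is 2.22 Å, the calculated length 2.22 Å; for O2-C1 the card's middle eight tenths run from 1.96 Å to 2.05 Å, the card's estimate is 2.01 Å, the calculated length 1.97 Å.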